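On seeing `[H]/[N:1]=[CH:2]\C` beside `C[CH2:9][CH2:3][OH:5]`, the forecaster thought of the carbon-carbon bond that has to be given up. The forecaster reasoned that this bond would have to be cleaved with no radical or ionic relief. It reasoned that the migrating group is a saturated alkyl that should give no conjugative help. The barrier was therefore expected to be high, above that of a simple proton transfer. The forecaster judged that the methyl group on C2 would steady the developing carbon centre a little, and that the lone pair on N1 would make it a willing acceptor for H5. To the forecaster, none of this should reduce the cost of stretching C3-C9. The forecaster assumed a somewhat energy-releasing change, so the transition state was expected to be central. H5 was pictured as shared about equally between O5 and N1, with the O5-H5 bond expected to be stretched beyond its normal length.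

What do the drawn structures themselves say? In `[H]/[N:1]=[CH:2]\C.C[CH2:9][CH2:3][OH:5]>>[O:5]=[CH2:3].C[CH:2]([NH2:1])[CH2:9]C`, C9-C2 and H5-N1 form, while C3-C9 and O5-H5 break. C3-O5 rises to a double bond in `C=O`, and C2-N1 drops to a single bond in `CCC(C)N`. The reacting atoms form a ring of six atoms at the transition state. Whose numbers may be trusted for what has to be known next.

Bond orders (Wiberg, IAO basis) and IAO charges are ours, at B3LYP-D3(BJ)/def2-SVP on the geometries of the RGD1 data set. The saddle point and the energies are that set's own: electronic energies at B3LYP-D3/TZVP in the gas phase, each side as the set optimised it, each molecule on its own. The set assigned the saddle point to this reaction with a trained classifier, and it reports no path followed from it at a DFT level.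

Where does H5 sit at the saddle point? On the nitrogen side the optimised structure has H5-N1 measuring 1.06 Å at the transition state. The forecast of 1.28 Å for H5-N1 is 0.22 Å longer than the calculated value. How far is it from its old partner? The same structure shows O5-H5 measuring 1.57 Å. On this distance, the forecast of 1.20 Å for O5-H5 is 0.37 Å shorter than the calculated value.

What of the two carbon-carbon contacts? The geometry has C9-C2 measuring 2.48 Å and C3-C9 measuring 2.18 Å. Lengths alone do not say how much of each change is done, and the bond orders are the thing to ask. For the hydrogen, H5-N1 has made 78% of its change in bond order, and O5-H5 has made 81% of its change in bond order. For the carbon skeleton, C9-C2 has made 31% of its change in bond order, and C3-C9 has made 55% of its change in bond order. One figure for all four: the four forming and breaking bonds have made 61% of their change in bond order on average. The spread among them is expressed as a synchronicity of 0.80 at the transition state. As to where the saddle point stands between the two sides, the blind forecast that the transition state would be central does not hold: the saddle point is late.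

How do the two sides compare in energy? The calculation finds a reaction energy of -0.2 kcal/mol. The way back then meets a 56.7 kcal/mol reverse barrier above the separate products. How high is the forward climb? It comes out as a barrier of 56.5 kcal/mol above the separate reactants. Against that number, the blind forecast of 50.0 kcal/mol for the barrier lies 6.5 kcal/mol under the calculated value. A second calculation, at the more reliable ωB97M-V/def2-TZVP//B3LYP-D3(BJ)/def2-SVP and with each molecule at its lowest located minimum, gives this step a forward barrier of 64.3 kcal/mol.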